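Read the drawing for what sits at the reacting atoms: `COC(OC)/[N:6]=[C:9](\C)[O:8][C:5](C)=O>>COC(OC)[N:6]([C:9](C)=[O:8])[C:5](C)=O`. As drawn, from left to right, this step is a Mumm rearrangement.

The reactant is an open chain with no ring and no formal charge. N6 carries a dimethoxymethyl group, a carbon with one hydrogen and two methoxy groups, and has a double bond to C9. C9 carries a methyl group and is singly bonded to O8. O8 in turn is bonded to C5, the carbon of an acetyl group, which bears its own methyl group and a doubly bonded oxygen. That oxygen appears nowhere in the list of bonds that change. As drawn, the methyl group on C9 and the dimethoxymethyl group on N6 lie on the same side of the double bond, which puts O8 across from the dimethoxymethyl group. Count along the chain: N6, C9, O8, C5. The two ends of that chain, N6 and C5, are unbonded in the reactant, with C9 and O8 standing between them.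

In this step the acetyl group changes its place from oxygen to nitrogen. The new bond N6-C5 forms. O8-C5 breaks. C9-O8 rises to a double bond, and C9-N6 drops to a single bond. No atom enters or leaves, so reactant and product are isomers. In the product, N6 bears three carbon groups: the dimethoxymethyl group and two acetyl groups, one built on C5 and one on C9, with O8 as the doubly bonded oxygen of C9.

Both barriers are electronic energies in the gas phase, counted from the reactant at its lowest located minimum, on geometries from B3LYP-D3(BJ)/def2-SVP. Between M06-2X/def2-TZVP and ωB97M-V/def2-TZVP this step's barrier moves by -2.7 kcal/mol: from 20.1 kcal/mol to 17.4 kcal/mol. Over 51 steps of the class, computed alike, that change has a median of -2.5 kcal/mol; its middle eight tenths run from -2.9 kcal/mol to -2.1 kcal/mol: this step lies inside that span. The barrier at M06-2X/def2-TZVP with the class's median added came within 0.4 kcal/mol of the barrier at ωB97M-V/def2-TZVP in eight of ten or more of these steps: allow for as much on a next step of the class. This step's own sum, 17.6 kcal/mol, misses its barrier at ωB97M-V/def2-TZVP by 0.2 kcal/mol: within the allowance; taken as it is, the barrier at M06-2X/def2-TZVP misses that at ωB97M-V/def2-TZVP by 2.7 kcal/mol; this step is one of the 51 steps counted.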